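How high is the barrier of the step `FC(F)(F)[C:1](=[CH2:8])[CH2:2][N:3]=[N+:4]=[N-:6]>>FC(F)(F)[C:1]([CH2:8][N:6]=[N+:4]=[N-:3])=[CH2:2]` at each level of theory, and by how much does each level shift it against the level at which the geometry was found?

The bond N6-C8 forms and the bond N3-C2 breaks. N6 is the free end of the azide chain and C8 is the methylene end of the alkene, while N3 is the azide nitrogen attached to C2. In the allyl frame, C1-C8 drops to a single bond and C2-C1 rises to a double bond. The trifluoromethyl group stays on C1 throughout, and the azide chain ends up attached through N6 at C8. The step drawn here, read from left to right, is a [3,3]-sigmatropic shift of an allylic azide (Winstein rearrangement). The molecules on the two sides of this step are the same, though atoms have changed places: the step is degenerate.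

The saddle point and the minima on both sides were optimised at B3LYP-D3(BJ)/def2-SVP in the gas phase. Every other level enters as a single point on those structures. What height does each level assign to this saddle point, and what energy separates the two sides?

For the reference, energies are given in electronic energy at B3LYP-D3(BJ)/def2-SVP in the gas phase and a barrier is counted from the reactant at its lowest located minimum, unless something else is named. The optimisation itself yields a barrier of 26.8 kcal/mol at B3LYP-D3(BJ)/def2-SVP in the gas phase, in electronic energy, above the reactant at its lowest located minimum. The first single point brings a barrier of 24.5 kcal/mol at B3LYP-D3(BJ)/def2-TZVP//B3LYP-D3(BJ)/def2-SVP in the gas phase, in electronic energy, above the reactant at its lowest located minimum. The second comes to a barrier of 28.8 kcal/mol at M06-2X/def2-TZVP//B3LYP-D3(BJ)/def2-SVP in the gas phase, in electronic energy, above the reactant at its lowest located minimum. The third comes to a barrier of 28.0 kcal/mol at ωB97M-V/def2-TZVP//B3LYP-D3(BJ)/def2-SVP in the gas phase, in electronic energy, above the reactant at its lowest located minimum.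

Now the energy between the two sides. The optimisation yields a reaction energy of 0.0 kcal/mol at B3LYP-D3(BJ)/def2-SVP in the gas phase, in electronic energy, between the reactant and the product, each at its lowest located minimum. The first single point brings a reaction energy of 0.0 kcal/mol at B3LYP-D3(BJ)/def2-TZVP//B3LYP-D3(BJ)/def2-SVP in the gas phase, in electronic energy, between the reactant and the product, each at its lowest located minimum. The second comes to a reaction energy of 0.0 kcal/mol at M06-2X/def2-TZVP//B3LYP-D3(BJ)/def2-SVP in the gas phase, in electronic energy, between the reactant and the product, each at its lowest located minimum. The third comes to a reaction energy of 0.0 kcal/mol at ωB97M-V/def2-TZVP//B3LYP-D3(BJ)/def2-SVP in the gas phase, in electronic energy, between the reactant and the product, each at its lowest located minimum.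

What remains is the size of each shift, taken in the same order of levels. Set against B3LYP-D3(BJ)/def2-SVP, B3LYP-D3(BJ)/def2-TZVP//B3LYP-D3(BJ)/def2-SVP lowers the barrier, counted from the reactant at its lowest located minimum, by 2.3 kcal/mol; both barriers are in electronic energy in the gas phase. Next, set against B3LYP-D3(BJ)/def2-SVP, M06-2X/def2-TZVP//B3LYP-D3(BJ)/def2-SVP raises the barrier, counted from the reactant at its lowest located minimum, by 2.0 kcal/mol; both barriers are in electronic energy in the gas phase. And set against B3LYP-D3(BJ)/def2-SVP, ωB97M-V/def2-TZVP//B3LYP-D3(BJ)/def2-SVP raises the barrier, counted from the reactant at its lowest located minimum, by 1.2 kcal/mol; both barriers are in electronic energy in the gas phase.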